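The bonds to be made and broken stand in `[CH:5]#[N+:3][NH-:4].CC(C)(C)[CH:6]=[CH2:1]>>CC(C)(C)[C@H:6]1[CH:5]=[N:3][NH:4][CH2:1]1`. The step drawn here, read from left to right, is a 1,3-dipolar cycloaddition of a nitrile imine to an alkene. On the left, `[CH:5]#[N+:3][NH-:4]` is a chain of three heavy atoms: C5 carries one hydrogen and a triple bond to N3, N3 bears a formal positive charge, and N4 bears a formal negative charge and one hydrogen. Its partner, `[CH2:1]=[CH:6]C(C)(C)C`, has the double bond C6-C1, with a methylene end at C1 and, at C6, one hydrogen and a tert-butyl group. On the right stands a single molecule, `CC(C)(C)[C@H:6]1[CH:5]=[N:3][NH:4][CH2:1]1`, with no formal charges. C5-C6 forms and N4-C1 forms, and a five-membered ring of three carbons and two nitrogens closes. No drawn bond breaks outright: C6-C1 drops to a single bond, and C5-N3 drops to a double bond. C6, which bears the tert-butyl group, is drawn as a stereocentre. Only the level of the energy changes: the geometries are those of B3LYP-D3(BJ)/def2-SVP; each reaction energy is taken between the separate, relaxed molecules of the two sides; electronic energies in the gas phase are used throughout. For this step the calculation gives a reaction energy of -56.0 kcal/mol at B3LYP/def2-SVP and of -62.2 kcal/mol at B3LYP-D3(BJ)/def2-SVP; the shift is -6.2 kcal/mol. Within the class, over 323 counted steps, the shift has its median at -7.1 kcal/mol; -9.2 kcal/mol to -5.6 kcal/mol holds eight of ten; among those counted, this step lies inside that span. On a further step of the class, the reaction energy at B3LYP-D3(BJ)/def2-SVP is estimated as the one at B3LYP/def2-SVP less 7.1 kcal/mol, allowing 2.1 kcal/mol, as far as that span reaches from the median; that margin is on the change of level alone. Applied to this step, the rule turns -56.0 kcal/mol into -63.1 kcal/mol (less 7.1 kcal/mol); the value computed at B3LYP-D3(BJ)/def2-SVP is -62.2 kcal/mol; the difference, 0.9 kcal/mol, is inside the margin.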